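The question: which bonds between the labelled atoms have to be made and which broken in `c1ccc([C:6]2=[C:8](C3CC3)[C:5](=[O:1])[C:10](=[O:7])[O:9]2)cc1>>[O+:7]#[C-:10].c1ccc([C:6](=[O:9])[C:8](C2CC2)=[C:5]=[O:1])cc1`, and what stands on each side?

As drawn, from left to right, this step is a loss of carbon monoxide from a furan-2,3-dione to an alpha-oxoketene.

The answer starts at C10: O9-C10 breaks and C10-C5 breaks, and no pair of atoms that is unbonded on the left is bonded on the right. The reactant `[O:7]=[C:10]1[O:9][C:6](c2ccccc2)=[C:8](C2CC2)[C:5]1=[O:1]` is a five-membered ring of four carbons and one oxygen. C10, joined to the ring oxygen O9 and doubly bonded to O7, is the carbon of a cyclic ester. Its neighbour C5, doubly bonded to O1, is a ketone carbon. C5 is joined to C8, which carries a cyclopropyl group and is doubly bonded to C6, and C6 carries a phenyl group and closes the ring through O9.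

Two molecules stand on the product side. The first, `[C-:10]#[O+:7]`, consists of C10 and O7, with a formal negative charge on C10 and a formal positive charge on O7, and here C10-O7 rises to a triple bond. The second, `[O:1]=[C:5]=[C:8]([C:6](=[O:9])c1ccccc1)C1CC1`, is an open chain as far as the former five-membered ring goes. In it O9-C6 rises to a double bond, which makes C6 a ketone carbon bearing the phenyl group, and C8-C6 drops to a single bond. C5-C8 rises to a double bond, and C5 now has two neighbours, C8 and O1, each joined to it by a double bond.

All energies are electronic energies in the gas phase; each reaction energy is taken between the separate, relaxed molecules of the two sides; one set of geometries, optimised at B3LYP-D3(BJ)/def2-SVP, serves both levels.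

For this step the calculation gives a reaction energy of 25.3 kcal/mol at B3LYP-D3(BJ)/def2-SVP and of 17.6 kcal/mol at B3LYP-D3(BJ)/def2-TZVP: a shift of -7.7 kcal/mol.

Over 350 counted steps of this class, the shift has its median at -6.6 kcal/mol; -7.7 kcal/mol to -6.1 kcal/mol holds eight of ten; this step, one of those counted, lies at the lower end of that span.

Given a further step of the class, take 6.6 kcal/mol off its reaction energy at B3LYP-D3(BJ)/def2-SVP to estimate the one at B3LYP-D3(BJ)/def2-TZVP, allowing 1.1 kcal/mol, as far as that span reaches from the median; it is the shift's spread that the margin measures: how near either level comes to the true value is another matter.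

This step by the rule: 25.3 kcal/mol less 6.6 kcal/mol comes to 18.7 kcal/mol, against 17.6 kcal/mol at B3LYP-D3(BJ)/def2-TZVP; the difference, 1.1 kcal/mol, is inside the margin.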